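`[H]/[N:9]=[CH:6]\N.C[CH2:7][CH:4](C)N`

Let us start with the bookkeeping, class: which bonds have to be made and which have to go? C6-H4 forms and N9-H7 forms; H4-C4 breaks and H7-C7 breaks. That is a double hydrogen transfer between two molecules, and you can read it straight off the labelled equation `[H]/[N:9]=[CH:6]\N.C[CH2:7][CH:4](C)N>>C/[CH:7]=[C:4](/C)N.N[CH2:6][NH2:9]`.

Who gives and who takes? The amine `C[CH2:7][CH:4](C)N` carries H4 on C4 and H7 on the neighbouring C7. The partner `[H]/[N:9]=[CH:6]\N` has a double bond between C6 and N9. Once both hydrogens have crossed over, C4-C7 rises to a double bond, which leaves `C/C=C(/C)N`. On the other side C6-N9 drops to a single bond, and you have `NCN`.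

Now count the atoms that take part at the saddle point: C4, H4, C6, N9, H7, C7. There the reacting atoms form a ring of six.

Before any energy, fix the convention, and keep it in mind to the end: what follows is electronic energy at B3LYP-D3(BJ)/def2-SVP in the gas phase wherever nothing else is named, with each barrier counted from the separated molecules. The saddle point and the minima on both sides were optimised at that level, and every other level you are about to hear is a single point on those geometries.

How high is the climb at the geometry's own level? The calculation finds a barrier of 48.1 kcal/mol in electronic energy above the separated molecules at B3LYP-D3(BJ)/def2-SVP in the gas phase. And what is the balance between the two sides? It comes out as an 8.1 kcal/mol reaction energy in electronic energy between the separate, relaxed molecules of the two sides at B3LYP-D3(BJ)/def2-SVP in the gas phase.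

What does the dispersion term do to this number? Strike it out and you get a barrier of 54.1 kcal/mol in electronic energy above the separated molecules at B3LYP/def2-SVP//B3LYP-D3(BJ)/def2-SVP in the gas phase. Read the other way round, at B3LYP-D3(BJ)/def2-SVP, in electronic energy, the D3(BJ) dispersion term lowers the barrier, counted from the separated molecules, by 6.0 kcal/mol. The reaction energy here is a 7.6 kcal/mol reaction energy in electronic energy between the separate, relaxed molecules of the two sides at B3LYP/def2-SVP//B3LYP-D3(BJ)/def2-SVP in the gas phase.

Next name on the board, still for this one saddle point. What does it make of the barrier? You obtain a barrier of 57.9 kcal/mol in electronic energy above the separated molecules at M06-2X/def2-TZVP//B3LYP-D3(BJ)/def2-SVP in the gas phase. As for the shift, set against B3LYP-D3(BJ)/def2-SVP, M06-2X/def2-TZVP//B3LYP-D3(BJ)/def2-SVP raises the barrier, counted from the separated molecules, by 9.7 kcal/mol, both in electronic energy in the gas phase. For the two sides this level returns a 7.3 kcal/mol reaction energy in electronic energy between the separate, relaxed molecules of the two sides at M06-2X/def2-TZVP//B3LYP-D3(BJ)/def2-SVP in the gas phase.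

One level is left. Its value for the two sides is an 8.1 kcal/mol reaction energy in electronic energy between the separate, relaxed molecules of the two sides at ωB97M-V/def2-TZVP//B3LYP-D3(BJ)/def2-SVP in the gas phase. For the climb itself it yields a barrier of 58.2 kcal/mol in electronic energy above the separated molecules at ωB97M-V/def2-TZVP//B3LYP-D3(BJ)/def2-SVP in the gas phase. And the shift? Note it down: set against B3LYP-D3(BJ)/def2-SVP, ωB97M-V/def2-TZVP//B3LYP-D3(BJ)/def2-SVP raises the barrier, counted from the separated molecules, by 10.1 kcal/mol, both in electronic energy in the gas phase.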